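How high is the barrier when `C[CH:5]=[N+:1]=[N-:4]` adds to `CC[C:7]#[C:3]C(=O)OC`, and how far does that number differ from level to level when the optimised structures stay as they are?

Two bonds have to be made: C5-C7 forms between the diazo carbon and the alkyne carbon that bears the ethyl group, and N4-C3 forms between the terminal nitrogen and the alkyne carbon that bears the ester group. No bond breaks outright. The C7-C3 triple bond drops to a double bond, and C5-N1 drops to a single bond. The product has a five-membered ring of C5, N1, N4, C3 and C7, with the methyl group on C5. As drawn, from left to right, this step is a 1,3-dipolar cycloaddition of a diazo compound to an alkyne. At the saddle point the reacting atoms form a ring of five atoms.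

The saddle point and the minima on both sides were optimised at B3LYP-D3(BJ)/def2-SVP, and each other level named below is a single point on those structures. The level is B3LYP-D3(BJ)/def2-SVP in the gas phase and the energies are given in electronic energy, unless something else is named; a barrier is counted from the separated molecules.

How high does the saddle point stand at the level of its own optimisation? For these two molecules the calculation finds a barrier of 8.4 kcal/mol in electronic energy above the separated molecules at B3LYP-D3(BJ)/def2-SVP in the gas phase. The whole step, from the two reactants to the ring, has a reaction energy in electronic energy between the separate, relaxed molecules of the two sides at B3LYP-D3(BJ)/def2-SVP in the gas phase that comes to -58.3 kcal/mol.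

What do the other levels give for these same structures? Which numbers belong to B3LYP/6-31G(d)? Here the addition has a barrier of 14.3 kcal/mol in electronic energy above the separated molecules at B3LYP/6-31G(d)//B3LYP-D3(BJ)/def2-SVP in the gas phase. The step as a whole shows a reaction energy in electronic energy between the separate, relaxed molecules of the two sides at B3LYP/6-31G(d)//B3LYP-D3(BJ)/def2-SVP in the gas phase that comes to -53.2 kcal/mol. In electronic energy in the gas phase, the change from B3LYP-D3(BJ)/def2-SVP to B3LYP/6-31G(d)//B3LYP-D3(BJ)/def2-SVP raises the barrier, counted from the separated molecules, by 6.0 kcal/mol.

Which numbers belong to PBE0-D3(BJ)/def2-TZVP? The saddle point stands at a barrier of 8.8 kcal/mol in electronic energy above the separated molecules at PBE0-D3(BJ)/def2-TZVP//B3LYP-D3(BJ)/def2-SVP in the gas phase. For the ring product the calculation has a reaction energy in electronic energy between the separate, relaxed molecules of the two sides at PBE0-D3(BJ)/def2-TZVP//B3LYP-D3(BJ)/def2-SVP in the gas phase that comes to -62.7 kcal/mol. In electronic energy in the gas phase, the change from B3LYP-D3(BJ)/def2-SVP to PBE0-D3(BJ)/def2-TZVP//B3LYP-D3(BJ)/def2-SVP moves the barrier, counted from the separated molecules, by 0.5 kcal/mol, which counts as about the same.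

And M06-2X/def2-TZVP? The addition now has a barrier of 12.6 kcal/mol in electronic energy above the separated molecules at M06-2X/def2-TZVP//B3LYP-D3(BJ)/def2-SVP in the gas phase. Between reactants and ring there lies a reaction energy in electronic energy between the separate, relaxed molecules of the two sides at M06-2X/def2-TZVP//B3LYP-D3(BJ)/def2-SVP in the gas phase that comes to -56.3 kcal/mol. In electronic energy in the gas phase, the change from B3LYP-D3(BJ)/def2-SVP to M06-2X/def2-TZVP//B3LYP-D3(BJ)/def2-SVP raises the barrier, counted from the separated molecules, by 4.2 kcal/mol.

What of ωB97M-V/def2-TZVP? The saddle point receives a barrier of 11.2 kcal/mol in electronic energy above the separated molecules at ωB97M-V/def2-TZVP//B3LYP-D3(BJ)/def2-SVP in the gas phase. For the full step there comes a reaction energy in electronic energy between the separate, relaxed molecules of the two sides at ωB97M-V/def2-TZVP//B3LYP-D3(BJ)/def2-SVP in the gas phase that comes to -61.3 kcal/mol. In electronic energy in the gas phase, the change from B3LYP-D3(BJ)/def2-SVP to ωB97M-V/def2-TZVP//B3LYP-D3(BJ)/def2-SVP raises the barrier, counted from the separated molecules, by 2.9 kcal/mol.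

And ωB97X-D/6-311+G(d,p)? The last single point assigns the same structure a barrier of 11.4 kcal/mol in electronic energy above the separated molecules at ωB97X-D/6-311+G(d,p)//B3LYP-D3(BJ)/def2-SVP in the gas phase. The ring product then stands at a reaction energy in electronic energy between the separate, relaxed molecules of the two sides at ωB97X-D/6-311+G(d,p)//B3LYP-D3(BJ)/def2-SVP in the gas phase that comes to -61.5 kcal/mol. In electronic energy in the gas phase, the change from B3LYP-D3(BJ)/def2-SVP to ωB97X-D/6-311+G(d,p)//B3LYP-D3(BJ)/def2-SVP raises the barrier, counted from the separated molecules, by 3.0 kcal/mol.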